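I start with what the forecaster could see, and what not. It had the two drawn molecules, the list of bonds that change, and the question. It had no number from any calculation.

I lay out the structures for myself. Partner A is `COC(=O)[C:5](C#N)=[N+:7]=[N-:6]`, which bears C5, N6 and N7, and partner B is `[CH:8]#[C:9]CO`, which bears C8 and C9. The whole step reads `COC(=O)[C:5](C#N)=[N+:7]=[N-:6].OC[C:9]#[CH:8]>>COC(=O)[C@:5]1(C#N)[N:7]=[N:6][C:9](CO)=[CH:8]1`. C5 bears a methyl ester group and a cyano group. It is joined to N7, and N7 to the terminal N6. On the alkyne, C8 bears only a hydrogen. C9 bears the hydroxymethyl group. Two bonds form. C5-C8 forms. N6-C9 forms. The product `COC(=O)[C@@:5]1(C#N)[CH:8]=[C:9](CO)[N:6]=[N:7]1` holds a ring of five atoms, and C5 sits in it with four different neighbours. That is all the drawing tells me.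

Now the forecaster's line of thought, kept brief. The forecaster reasoned that the ester group and the cyano group pull electron density from C5, and so mistook C5 for the electrophilic end, which in a diazo compound is the terminal nitrogen. It reasoned that the hydroxymethyl group is a mild donor, so that the alkyne would be the richer partner with its filled orbital largest on C8. The contact of C5 with C8 was expected to be the main one. The forecaster thought the terminal nitrogen a reluctant partner and C9 the more substituted carbon, so the gap from N6 to C9 should be the longer of the two at the saddle point. On the height, the forecaster argued that two acceptors make the dipole reactive. It reasoned also that the alkyne is unactivated and would give up pi bonding on closing the ring. A moderate barrier was expected on those two counts. The forecaster judged ring formation to be strongly exothermic, and it concluded that the transition state would come early with both new bonds still long.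

I turn to the calculation, geometry before energy. What does the saddle point look like? The reacting atoms form a ring of five atoms there, with the ester carbonyl group s-trans to the C5-N7 bond. The optimised structure has a single imaginary frequency of 463i cm-1. I take the carbon-carbon contact. The computed geometry shows a C5-C8 distance of 2.22 Å at the transition state. On that length, the forecast of 2.25 Å for C5-C8 came out 0.03 Å too long, which counts as a hit. For scale, the ring once closed has a C5-C8 distance of 1.50 Å at the product end of the path.

Next the nitrogen-carbon contact. Here I find an N6-C9 distance of 2.18 Å at the transition state. The forecast of 2.55 Å for N6-C9 came out 0.37 Å too long. At the far end of the path stands an N6-C9 distance of 1.43 Å at the product end of the path.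

How does the motion across the saddle divide? C5-C8 makes up 56% of the stretching of the two forming bonds in the imaginary mode. N6-C9 makes up 44% of the stretching of the two forming bonds in the imaginary mode.

Now the energy. I fix the convention once: what follows is electronic energy at ωB97M-V/def2-TZVP on geometries from B3LYP-D3(BJ)/def2-SVP in the gas phase wherever nothing else is named, with each barrier counted from the separated molecules. What does it cost to bring the two molecules into the shape of the saddle point? The geometry level itself yields a 15.1 kcal/mol barrier in electronic energy above the separated molecules at B3LYP-D3(BJ)/def2-SVP in the gas phase. It can be split: the 23.6 kcal/mol of electronic energy to distort partner A, the 8.8 kcal/mol of electronic energy to distort partner B and the electronic interaction energy of -17.3 kcal/mol between them add up to the barrier of 15.1 kcal/mol in electronic energy above the separated molecules at B3LYP-D3(BJ)/def2-SVP in the gas phase. I commit to the other number as the one to judge by. The climb comes out as a 20.3 kcal/mol barrier in electronic energy above the separated molecules at ωB97M-V/def2-TZVP//B3LYP-D3(BJ)/def2-SVP in the gas phase. As to the height, the blind forecast of 18.0 kcal/mol for the barrier in electronic energy above the separated molecules at ωB97M-V/def2-TZVP//B3LYP-D3(BJ)/def2-SVP in the gas phase came out 2.3 kcal/mol too low.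

What lies beyond the saddle? The calculation finds a reaction energy in electronic energy between the separate, relaxed molecules of the two sides at ωB97M-V/def2-TZVP//B3LYP-D3(BJ)/def2-SVP in the gas phase that comes to -43.4 kcal/mol.

One question is left: how far have the bonds come at the top? I need a definition: by bond order is meant the Wiberg bond order in the IAO basis, by charge the IAO charge, at B3LYP-D3(BJ)/def2-SVP. I look at the bonds inside the two partners. The dipole shows a C5-N7 bond order of 1.17 at the transition state and an N7-N6 bond order of 2.31. The alkyne keeps a C8-C9 bond order of 2.49. Then the new bonds: the bond order of C5-C8 at the transition state, 0.30, and that of N6-C9, 0.31, are about the same. In terms of progress, the two forming bonds have made 30% of their change in bond order on average at the transition state. Along the path the bonds change in one stage. Where the saddle point sits along the way: the blind forecast that the transition state would be early holds: the saddle point is early.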